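In `N12C[C@@H](CC1)/C(=N/OCC#CCC#CC[C:2]#[CH:5])C2.[N-:3]=[N+:7]=[N:9]c1ccc(cc1)OC>>c1c(OC)ccc(c1)-[n:9]1[c:2]([cH:5][n:3][n:7]1)CC#CCC#CCO/N=C1\CN2C[C@H]1CC2`, the bonds that have to be made are C5-N3 and C2-N9, and no bond has to be cut outright: C5-C2, N9-N7 and N7-N3 join the same atoms on both sides of the arrow. The reaction is a cycloaddition of an azide to a terminal alkyne that gives the 1,5-triazole.

In the substrate, C5 is the terminal alkyne carbon and bears a hydrogen, which it keeps in the product. C2, its neighbour, bears a methylene group that links it to the remainder of the chain, with two other triple bonds and, at the far terminus, an oxygen attached to the nitrogen of a carbon-nitrogen double bond on a bicyclic amine. None of these groups changes in the drawing. In the anisyl azide, N9 bears the benzene ring, whose methoxy group stands para to it; N7 is the central azide nitrogen and N3 the terminal one. The drawn pairing joins terminal carbon to terminal nitrogen and places C2 and N9, the atoms bearing the substituents, side by side in the product's ring, which runs N9, N7, N3, C5, C2.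

Throughout, bond orders (Wiberg) and charges come from GFN2-xTB. Several questions stand open. How long are the new contacts at the transition state, and which is the shorter? What bond orders do they carry there, and how much multiple-bond character do C5-C2, N9-N7 and N7-N3 keep? Which partner gives up charge to the other? How high is the barrier, and what is the reaction energy? Both geometries and energies were obtained with a neural network potential, OrbMol v2. The potential stands in for ωB97M-V with def2-TZVPD. Energies and geometries both include a correction from a small network trained on similar steps at the potential's target DFT level.

Of the new contacts, C5-N3 in the transition structure, 2.10 Å, is shorter than C2-N9, 2.17 Å. The optimised structure shows a C5-N3 bond order of 0.30 at the saddle point and a C2-N9 bond order of 0.23. Alongside these, the bonds inherited from the reactants show a C5-C2 bond order of 2.58, an N9-N7 bond order of 1.45 and an N7-N3 bond order of 2.05. On the question of charge, the substrate has given up electron density at the transition state, and the anisyl azide has taken up electron density at the saddle point.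

What remains is the energy. Here numbers mean gas-phase electronic energy, counted from the partners' complex. The calculation returns a 22.9 kcal/mol barrier for this step. The step as a whole comes out with a -68.8 kcal/mol reaction energy between the path's two minima. The barrier starts from a single arrangement and conformer of the partners, and a lower one may exist.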